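As drawn in `C[C:6]1=[CH:2][C@H:3](c2ccccc2)[N:5]=[N:9][CH2:7]1>>C[C:6](/[CH:2]=[CH:3]\c1ccccc1)=[CH2:7].[N:5]#[N:9]`, a phenyl group and one hydrogen sit on C3, which is bonded to N5, and two hydrogens sit on C7, which is bonded to N9. The neighbours of these two carbons in the ring are C2, bearing one hydrogen, and C6, bearing a methyl group. The reactant is a neutral six-membered ring that runs C2, C3, N5, N9, C7, C6 and back to C2; it holds one carbon-carbon double bond, between C2 and C6, and one nitrogen-nitrogen double bond, and C3 is its only stereogenic centre. In the reaction C3-N5 and C7-N9 break, the ring opens, and N5 and N9 leave as a molecule of dinitrogen with a triple bond between them. C3-C2 rises to a double bond, C6-C7 rises to a double bond, and C2-C6 drops to a single bond. The organic product is an open-chain diene in which C7 is now a terminal methylene end and C3 a vinylic carbon, and the new double bond at C3 is drawn in the (Z) form.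

The numbers of 48 reactions of our own computing, each, as drawn, a retro-Diels-Alder loss of dinitrogen from a 3,6-dihydropyridazine to a diene, stand together on a card (a summary in numbers, counted over reactions of one class) of this reaction's class; these reactions all start from a 3,6-dihydropyridazine with groups beside nitrogen and on the double bond; the card takes, of each reaction, the path that forms the new stereogenic double bond in the (Z) form. At ωB97M-V/def2-TZVP//B3LYP-D3(BJ)/def2-SVP in the gas phase, all energies are electronic; a barrier counts from the minimum at the reactant end of the path. The card's median barrier is 14.0 kcal/mol, and eight of ten of its barriers lie between 11.0 kcal/mol and 16.7 kcal/mol. How far the median of the others carries as an estimate, the members show: left out in turn and given it, they are missed by 2.1 kcal/mol on the mean; for 40% of them it lies within two kcal/mol. Made without this reaction, the estimate is 14.0 kcal/mol. For this reaction the calculation gives a barrier of 14.8 kcal/mol. Against the card's middle eight tenths this barrier lies inside the span. The estimate missed by 0.8 kcal/mol, too low; that is smaller than the card's mean error of 2.1 kcal/mol. The two breaking bonds go by length on the card: the shorter of each reaction with the shorter ones, the longer with the longer; at the saddle point, the shorter breaking bond (C7-N9 here) spans 1.71 Å to 1.84 Å over the card's middle eight tenths, is estimated at 1.80 Å and calculated at 1.74 Å; the longer breaking bond (C3-N5 here) spans 1.85 Å to 1.97 Å over the card's middle eight tenths, is estimated at 1.88 Å and calculated at 1.97 Å.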